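Study notes on one step, as drawn: `c1cncc([C:1]([CH:2]=[C:10]=[O:3])=[O:6])c1.[CH2:8]=[O:5]>>c1cncc([C:1]2=[CH:2][C:10](=[O:3])[O:5][CH2:8][O:6]2)c1`. At first sight the forecaster thought of a ring that would close in a single concerted move, with the chain from O6 through C1 and C2 to C10 as the four-atom part and O5 with C8 as the two-atom part. As drawn, from left to right, this step is a [4+2] cycloaddition of an alpha-oxoketene with a carbonyl compound to a 1,3-dioxin-4-one. Partner A is `[O:3]=[C:10]=[CH:2][C:1](=[O:6])c1cccnc1`, which bears C1, C2, O3, O6 and C10, and partner B is `[CH2:8]=[O:5]`, which bears O5 and C8.

Reading the drawing: C1 carries the pyridine ring and the carbonyl oxygen O6. C2 links C1 to the ketene carbon C10, which carries O3. Two bonds form, O6-C8 and C10-O5. C1-C2 rises to a double bond. O6-C1 drops to a single bond, C2-C10 drops to a single bond and C8-O5 drops to a single bond. The product as drawn holds a six-membered ring.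

The forecaster argued that C10 should be strongly electrophilic and that O5 should be its natural nucleophile. It inferred that C10-O5 should be well advanced at the transition state. O6 was thought to be a carbonyl oxygen made nucleophilic by conjugation along the chain, and C8 was thought to be the electrophilic end of partner B. The forecaster expected O6-C8 to lag, with the whole event still concerted.

The forecaster reasoned that the in-plane lone pair on O5 could reach C10 within the plane of the heavy atoms. The out-of-plane pi system of the ketene would then be free to become the ring double bond. The forecaster concluded that conjugation should suffer little loss at the transition state. It reasoned that this should keep the barrier above the complex in check. The forecaster thought that the pyridyl ring on C1 should give only mild help to the attack at C10. Both forming bonds should still be long next to their final lengths, and the ring formation should be strongly exothermic. The forecaster concluded that the transition state should lie early along the path.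

Now to the calculation. Energies need a convention: unless something else is named, an energy here is an electronic energy at ωB97M-V/def2-TZVP on geometries from B3LYP-D3(BJ)/def2-SVP in the gas phase, and a barrier is counted from the complex of the two partners. On the height of the climb, the barrier in electronic energy above the complex of the two partners in the gas phase, always with the saddle point and the minima on both sides as optimised at B3LYP-D3(BJ)/def2-SVP, comes to 4.6 kcal/mol at B3LYP-D3(BJ)/def2-SVP, 9.3 kcal/mol at M06-2X/6-311+G(d,p), 7.9 kcal/mol at M06-2X/6-31G(d), 6.7 kcal/mol at ωB97X-D/def2-SVP and 8.0 kcal/mol at ωB97M-V/def2-TZVP. The blind forecast of 12.0 kcal/mol for the barrier in electronic energy above the complex of the two partners at ωB97M-V/def2-TZVP//B3LYP-D3(BJ)/def2-SVP in the gas phase was 4.0 kcal/mol too high.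

Splitting the saddle point into its two partners, the electronic distortion energy of partner B at B3LYP-D3(BJ)/def2-SVP in the gas phase, 1.0 kcal/mol, is smaller than that of partner A, 9.9 kcal/mol. Against that cost stands an electronic interaction energy of -12.8 kcal/mol between the two distorted partners at the transition state at B3LYP-D3(BJ)/def2-SVP in the gas phase. For the orbitals of the separate partners, the gap from the HOMO of partner B to the LUMO of partner A at B3LYP-D3(BJ)/def2-SVP, 5.2 eV, is smaller than the gap from the HOMO of partner A to the LUMO of partner B at B3LYP-D3(BJ)/def2-SVP, 5.9 eV.

Next, the geometry of the saddle point. The optimised structure has O6-C8 at 2.21 Å at the transition state, and the forecast of 2.25 Å for O6-C8 was 0.04 Å too long, which counts as a hit. The other new bond comes out with C10-O5 at 2.17 Å. The forecast of 1.85 Å for C10-O5 was 0.32 Å too short. At the far end of the path the ring has O6-C8 at 1.42 Å at the product end of the path and C10-O5 at 1.38 Å.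

The motion across the saddle point comes with a single imaginary frequency of 150i cm-1. Of the stretching of the two forming bonds in the imaginary mode, C10-O5 makes up 71%.

What remains is how far the bonding has come. By bond order is meant the Wiberg bond order in the IAO basis, by charge the IAO charge, at B3LYP-D3(BJ)/def2-SVP. The two new bonds show O6-C8 with a bond order of 0.16 at the transition state and C10-O5 with a bond order of 0.16. Along the chain stand C1-C2 with a bond order of 1.17, O6-C1 with a bond order of 1.63 and C2-C10 with a bond order of 1.49. Beside these sit C8-O5 with a bond order of 1.78 and O3-C10 with a bond order of 2.08. On average the two forming bonds stand at 15% of their change in bond order. The blind forecast that the transition state would be early holds: the transition state is early.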